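`CC[C:3]1=[CH:8][CH:7]=[CH:9][CH2:5][S:1]1`

Student: What happens to this sulfur ring when it opens, and what barrier does it have in two kinds of calculation?

Tutor: Start with what the drawing shows: an ethyl group on C3, one neighbour of sulfur, and two hydrogens on C5, its other neighbour, in `CC[C:3]1=[CH:8][CH:7]=[CH:9][CH2:5][S:1]1>>CC[C:3](/[CH:8]=[CH:7]\[CH:9]=[CH2:5])=[S:1]`. The step drawn here, read from left to right, is a six-electron ring opening of a 2H-thiopyran, in which the bond from sulfur to the saturated ring carbon breaks, to an open-chain thiocarbonyl compound with a cis middle double bond. The reactant is a six-membered ring of S1, C3, C8, C7, C9 and C5, with carbon-carbon double bonds between C3 and C8 and between C7 and C9; each of C7, C8 and C9 bears one hydrogen. S1-C5 breaks, and the ring is gone. S1-C3 rises to a double bond, and C8-C3 drops to a single bond. C7-C8 rises to a double bond, and C9-C7 drops to a single bond. C5-C9 rises to a double bond, leaving C5 as a methylene end. In the product, sulfur bears only its double bond to C3.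

Gas phase, electronic energies, barriers from the reactant at its lowest located minimum; the geometries come from B3LYP-D3(BJ)/def2-SVP. This step's barrier is 25.8 kcal/mol at B3LYP/def2-SVP and 25.6 kcal/mol at B3LYP-D3(BJ)/def2-SVP: it moves by -0.2 kcal/mol. The median move among 290 steps of its class computed alike is +0.1 kcal/mol; eight of ten of those steps lie between -0.1 kcal/mol and +0.5 kcal/mol: this step lies under the lower end of that span. In the median the class hardly moves, by +0.1 kcal/mol: what matters is the allowance; take what B3LYP/def2-SVP gives for the barrier of a next step computed alike, add the class's median, and the result estimates the B3LYP-D3(BJ)/def2-SVP barrier within an allowance of 0.4 kcal/mol: among the steps counted the allowance covered eight of ten or more. Left as they are, this step's two barriers are 0.2 kcal/mol apart; the sum with the median, 25.9 kcal/mol, is 0.3 kcal/mol off, within the allowance; on this step the median added makes the miss larger, not smaller; that allowance is the span's longer side from the median: a step can lie beyond the end nearer the median and within the allowance. This step is itself among the 290 steps counted. With the geometries unchanged, a better level, ωB97M-V/def2-TZVP, gives this step a barrier of 33.0 kcal/mol.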